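Groups on the reacting atoms, straight from the drawing: `CC[CH:7]=[C:3]=O.C1C[CH:8]=[CH:9]1>>CC[C@@H:7]1[C:3](=O)[C@H:9]2CC[C@@H:8]12`. As drawn, from left to right, this step is a [2+2] cycloaddition of a ketene with an alkene to a cyclobutanone.

The left-hand molecule is a ketene with one ethyl group. C7 carries that ethyl group and one hydrogen, and it is double-bonded to C3. C3 carries no hydrogen: its two double bonds go to C7 and to the oxygen, so it is the middle atom of the carbon-carbon-oxygen chain. The partner is cyclobutene, a four-membered ring with one double bond and two methylene groups. C8 and C9 are its two alkene carbons. Each carries one hydrogen and one methylene group of the ring, and the two methylene groups are bonded to each other. Nothing else sits on either atom: the alkene is symmetric as drawn, and the labels are what tell its two ends apart.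

Four atoms take part: C7, C3, C8 and C9. Two bonds form. C7-C8 joins the ethyl-bearing carbon of the ketene to one alkene carbon, and C3-C9 joins the middle ketene carbon to the other. C7-C3 drops to a single bond, and C9-C8 drops to a single bond. The carbon-oxygen double bond of the ketene stays as drawn, and so do the ethyl group and the two methylene groups.

The product has one new four-membered ring, a cyclobutanone, and the new ring and the old ring share one bond. C7, C8 and C9 are now stereocentres, each bearing one hydrogen, and C3 bears the ketone oxygen.

B3LYP-D3(BJ)/def2-SVP for energies, geometries and harmonic frequencies alike, ideal gases at 298.15 K and 1 atm each; in this class two molecules meet at the saddle point, and barriers count from the separated molecules. The Gibbs free energy of activation is the electronic barrier plus the changes in zero-point energy and thermal enthalpy, plus the entropy term, which is minus the temperature times the change in entropy. The barrier goes from 19.8 kcal/mol in electronic energy to 33.4 kcal/mol in free energy: by +13.6 kcal/mol. By itself the entropy term is +12.9 kcal/mol: two molecules that moved freely are one unit at the saddle point, and that motion is now vibration. Four in five of 86 counted reactions of the class show a correction from +12.9 kcal/mol to +14.9 kcal/mol, median +14.1 kcal/mol; here it lies inside that range. Adding 14.1 kcal/mol to the electronic barrier of each of these reactions gave the one in free energy to within 1.2 kcal/mol in at least four cases in five: the margin to keep. 19.8 kcal/mol plus 14.1 kcal/mol makes 33.9 kcal/mol; computed: 33.4 kcal/mol; the gap, 0.5 kcal/mol, lies inside the margin.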